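Student: From the drawings alone, how high a barrier and what kind of transition state can one foresee for this cycloaddition, and how far off is such a forecast?

Begin with what the forecaster could see. It had the two drawn reactants, the drawn product, the list of bonds that change, and the statement of what was asked. It had no energy, no distance and no bond order from any calculation. The drawings are these: partner A is `C[c:8]1[cH:6][cH:5][c:4](C)o1`, which bears C4, C5, C6 and C8, and partner B is `[CH2:9]=[CH:3]C=O`, which bears C3 and C9. The product is `C[C@@:8]12[CH:6]=[CH:5][C@@:4](C)(O1)[C@@H:3](C=O)[CH2:9]2`. In it C8-C9 forms and C4-C3 forms, so the oxygen of the five-membered ring becomes a bridge in a bicyclic ether. A methyl group stands on C4 and another on C8, and the aldehyde group stands on C3, while C9 is the methylene end.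

From there the forecaster reasoned that the ring oxygen and the two methyl groups push electron density into the diene, which should help the reaction. It reasoned also that the special stability of the five-membered ring would have to be given up, so the barrier was expected to stay appreciable. The forecaster thought that the methyl groups and the attraction between the fragments should keep the barrier within bounds. On the other molecule, the forecaster argued that the aldehyde group pulls density away and that the biggest orbital lobe should lie on C9. The bond to C9 was therefore expected to be short at the transition state, and the bond to C3 was expected to be long. Since the product should lie only moderately below the reactants, the forecaster concluded that the transition state would sit near the middle of the path.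

Now to the optimised saddle point, where the reacting atoms form a ring of six atoms in the exo arrangement, with the aldehyde carbonyl group s-cis to the reacting double bond beside it. Take the bond to the methylene end: the geometry has C8-C9 at 1.88 Å at the transition state. The forecast of 2.10 Å for C8-C9 is 0.22 Å longer than the calculated value. At the aldehyde-bearing carbon the same structure shows C4-C3 at 2.56 Å. On this distance, the forecast of 2.55 Å for C4-C3 is 0.01 Å shorter than the calculated value and counts as a hit.

How far have the two bonds come? A word on definitions is needed here: the charges are IAO charges and the bond orders are of Wiberg's kind, in the IAO basis, at B3LYP-D3(BJ)/def2-SVP. By that measure, C8-C9 has made 60% of its change in bond order at the transition state, and C4-C3 has made 23% of its change in bond order. For the pair as a whole, on average the two forming bonds stand at 42% of their change in bond order. As to where the saddle point lies on the path, the blind forecast that the transition state would be central holds: the transition state is central.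

The energy remains, and its convention comes before it: what follows is enthalpy at B3LYP-D3(BJ)/def2-TZVP on geometries from B3LYP-D3(BJ)/def2-SVP in the gas phase wherever nothing else is named, with each barrier counted from the separated molecules. The result depends on the method chosen for the energy: with the saddle point and the minima on both sides kept as optimised at B3LYP-D3(BJ)/def2-SVP, the barrier in enthalpy above the separated molecules in the gas phase comes to 13.4 kcal/mol at B3LYP-D3(BJ)/def2-SVP, 10.1 kcal/mol at PBE0-D3(BJ)/def2-SVP, 17.6 kcal/mol at ωB97X-D/6-311+G(d,p), 19.5 kcal/mol at ωB97X-D/def2-TZVP and 17.1 kcal/mol at B3LYP-D3(BJ)/def2-TZVP. For the climb itself, then, the blind forecast of 18.5 kcal/mol for the barrier in enthalpy above the separated molecules at B3LYP-D3(BJ)/def2-TZVP//B3LYP-D3(BJ)/def2-SVP in the gas phase lies 1.4 kcal/mol over the calculated value and counts as a hit.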